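In the transfer of an oxygen atom from four ring-substituted peroxy acids to one and the same alkene, how high is the barrier for each member, and what else differs from member to member alongside it?

The bonds at stake can be read from the reaction of the pentafluorophenyl member, `C/[CH:8]=[CH:6]/CC#N.Fc1c(F)c(F)c([C:7](=[O:9])[O:4][OH:1])c(F)c1F>>C[C@@H:8]1[C@@H:6](CC#N)[O:1]1.Fc1c(F)c(F)c([C:7]([OH:9])=[O:4])c(F)c1F`: C8-O1, C6-O1 and H1-O9 form, while O1-H1 and O1-O4 break. O1 ends up bonded to both carbons of the former double bond, and H1 ends up on O9. In the same step C8-C6 drops to a single bond, C7-O9 drops to a single bond, and O4-C7 rises to a double bond. The alkene `C/[CH:8]=[CH:6]/CC#N` carries a methyl group on C8 and a cyanomethyl group on C6. The product `C[C@H]1O[C@@H]1CC#N` holds a three-membered ring of two carbons and one oxygen. The peroxy acid becomes a carboxylic acid, here `O=C(O)c1c(F)c(F)c(F)c(F)c1F`. All four members share these bond changes and this alkene.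

What differs is the group on C7, and the four peroxy acids are `[O:9]=[C:7]([O:4][OH:1])c1c(F)c(F)c(F)c(F)c1F`, `[O:9]=[C:7]([O:4][OH:1])c1ccc(Cl)cc1`, `[O:9]=[C:7]([O:4][OH:1])c1cc(F)cc(F)c1` and `N#Cc1cccc([C:7](=[O:9])[O:4][OH:1])c1`. C7 is bonded to O9 and O4 and to a benzene ring in every member. The ring carbon that bears C7 stands two bonds from O4 and O9 and three bonds from O1. The substituents sit on that ring, outside the reacting atoms. In the pentafluorophenyl member every ring carbon apart from the one bearing C7 carries fluorine, including the two neighbours of that carbon. In the other three members those two neighbours carry hydrogen. The 4-chlorophenyl member has its chlorine on the ring carbon opposite the one bearing C7. The 3,5-difluorophenyl member has fluorine at both meta positions, and the 3-cyanophenyl member has a cyano group at one meta position. By place, then, the drawings give three groups: the 3,5-difluorophenyl and 3-cyanophenyl members with meta groups alone, the 4-chlorophenyl member with a para group alone, and the pentafluorophenyl member with every position filled.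

How high are the barriers? The level here is ωB97M-V/def2-TZVP//B3LYP-D3(BJ)/def2-SVP in the gas phase and the kind of energy electronic energy, save where another is named; a barrier is measured from the separated molecules. Setting the para-substituted ring beside the fully fluorinated one, the barrier in electronic energy above the separated molecules at ωB97M-V/def2-TZVP//B3LYP-D3(BJ)/def2-SVP in the gas phase for the 4-chlorophenyl member, 22.6 kcal/mol, is higher than that for the pentafluorophenyl member, 20.6 kcal/mol. For the two rings with meta groups alone, the barrier in electronic energy above the separated molecules at ωB97M-V/def2-TZVP//B3LYP-D3(BJ)/def2-SVP in the gas phase for the 3,5-difluorophenyl member, 21.8 kcal/mol, and that for the 3-cyanophenyl member, 21.4 kcal/mol, are about the same. The four values cover a range of 2.0 kcal/mol between the lowest and the highest value of the barrier in electronic energy above the separated molecules at ωB97M-V/def2-TZVP//B3LYP-D3(BJ)/def2-SVP in the gas phase in the series.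

Which other quantity can be set beside these barriers? The reaction energy is the one to ask about now. In rising order of the reaction energy in electronic energy between the separate, relaxed molecules of the two sides at ωB97M-V/def2-TZVP//B3LYP-D3(BJ)/def2-SVP in the gas phase: the 3-cyanophenyl member, -52.8 kcal/mol, and the pentafluorophenyl member, -52.7 kcal/mol, and the 3,5-difluorophenyl member, -52.6 kcal/mol, and the 4-chlorophenyl member, -52.2 kcal/mol, about the same.

The saddle point comes next: where on the path does it lie, and how far has each bond come? Bond orders are Wiberg bond orders in the IAO basis, at B3LYP-D3(BJ)/def2-SVP. The transition state is early in all four members.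

In the pentafluorophenyl member, which carbon stands nearer to the oxygen on its way to the alkene? C6-O1 at the transition state of the pentafluorophenyl member, 2.06 Å, is shorter than C8-O1, 2.14 Å. And where is the hydrogen on its way between two oxygens? O1-H1 at the transition state of the pentafluorophenyl member, 1.01 Å, is shorter than H1-O9, 1.64 Å. The optimised structure has O1-O4 at 1.82 Å at the transition state of the pentafluorophenyl member.

How far have these bonds come in bond order in this same member? C6-O1 has made 33% of its change in bond order, and C8-O1 has made 29% of its change in bond order. For the peroxide link, O1-O4 has made 46% of its change in bond order. At the transition state of the pentafluorophenyl member, O1-H1 is less advanced than O1-O4.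

What do the same two distances around the hydrogen look like in the remaining rings? H1-O9 at the transition state of the 4-chlorophenyl member, 1.59 Å, is longer than O1-H1, 1.02 Å. O1-H1 at the transition state of the 3,5-difluorophenyl member, 1.01 Å, is shorter than H1-O9, 1.60 Å. H1-O9 at the transition state of the 3-cyanophenyl member, 1.62 Å, is longer than O1-H1, 1.01 Å.

One quantity remains to be read across all four rings: how far has the bond from O1 to the hydrogen come at the saddle point? O1-H1 has made 9% of its change in bond order at the transition state of the pentafluorophenyl member, and O1-H1 has made 12% of its change in bond order at the transition state of the 4-chlorophenyl member. For the two rings with meta groups, O1-H1 has made 11% of its change in bond order at the transition state of the 3,5-difluorophenyl member, and O1-H1 has made 10% of its change in bond order at the transition state of the 3-cyanophenyl member.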